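`C/[CH:8]=[CH:1]/[CH:6]=[CH2:2].O=C1C=CC(=O)[CH:7]=[C:4]1F`

Two new carbon-carbon bonds have to be made here: C2-C4 forms and C8-C7 forms. That joins the ends of the diene `[CH2:2]=[CH:6]/[CH:1]=[CH:8]/C` to one ring alkene of the fluorinated quinone `O=C1C=CC(=O)[C:4](F)=[CH:7]1`. C2 is the methylene end of the diene and meets C4, the carbon that carries the fluorine. C8 carries the methyl group and meets C7, the neighbouring ring carbon with a hydrogen. Inside the diene, C2-C6 drops to a single bond and C1-C8 drops to a single bond, while C6-C1 rises to a double bond. On the quinone side, C4-C7 drops to a single bond. The whole change reads `C/[CH:8]=[CH:1]/[CH:6]=[CH2:2].O=C1C=CC(=O)[CH:7]=[C:4]1F>>C[C@@H:8]1[CH:1]=[CH:6][CH2:2][C@:4]2(F)C(=O)C=CC(=O)[C@H:7]12`, and the product `C[C@@H]1C=CC[C@]2(F)C(=O)C=CC(=O)[C@H]12` has a new six-membered ring fused to the old one.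

At the saddle point the reacting atoms form a ring of six atoms, and the approach is endo. All structures, the saddle point and the minima on both sides, were optimised at B3LYP-D3(BJ)/def2-SVP in the gas phase; every other level named below is a single point on those geometries.

How high is the barrier at the level of the geometries? What do the other levels give for the same saddle point, and how far does each stand from the starting value? A word on conventions comes before any energy: unless something else is named, an energy here is an electronic energy at B3LYP-D3(BJ)/def2-SVP in the gas phase, and a barrier is counted from the separated molecules.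

As for the climb itself, on the geometries optimised at B3LYP-D3(BJ)/def2-SVP, the saddle point's and those of the minima on both sides, the barrier in electronic energy above the separated molecules in the gas phase comes to 7.1 kcal/mol at B3LYP-D3(BJ)/def2-SVP, 8.4 kcal/mol at PBE0-D3(BJ)/def2-TZVP, 14.1 kcal/mol at ωB97M-V/def2-TZVP, 11.0 kcal/mol at ωB97X-D/def2-SVP and 16.0 kcal/mol at ωB97X-D/def2-TZVP.

The reaction energies come next, in the same sequence of levels. The geometry's own level yields a reaction energy of -40.4 kcal/mol in electronic energy between the separate, relaxed molecules of the two sides at B3LYP-D3(BJ)/def2-SVP in the gas phase. The calculation then finds a reaction energy of -42.4 kcal/mol in electronic energy between the separate, relaxed molecules of the two sides at PBE0-D3(BJ)/def2-TZVP//B3LYP-D3(BJ)/def2-SVP in the gas phase. After that comes a reaction energy of -43.4 kcal/mol in electronic energy between the separate, relaxed molecules of the two sides at ωB97M-V/def2-TZVP//B3LYP-D3(BJ)/def2-SVP in the gas phase. The remaining pair of levels return a reaction energy of -49.0 kcal/mol in electronic energy between the separate, relaxed molecules of the two sides at ωB97X-D/def2-SVP//B3LYP-D3(BJ)/def2-SVP in the gas phase and a reaction energy of -40.5 kcal/mol in electronic energy between the separate, relaxed molecules of the two sides at ωB97X-D/def2-TZVP//B3LYP-D3(BJ)/def2-SVP in the gas phase.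

Now the shifts of the barrier against the geometry's own level, one level at a time. In electronic energy in the gas phase, the change from B3LYP-D3(BJ)/def2-SVP to PBE0-D3(BJ)/def2-TZVP//B3LYP-D3(BJ)/def2-SVP raises the barrier, counted from the separated molecules, by 1.3 kcal/mol. In electronic energy in the gas phase, the change from B3LYP-D3(BJ)/def2-SVP to ωB97M-V/def2-TZVP//B3LYP-D3(BJ)/def2-SVP raises the barrier, counted from the separated molecules, by 7.0 kcal/mol. In electronic energy in the gas phase, the change from B3LYP-D3(BJ)/def2-SVP to ωB97X-D/def2-SVP//B3LYP-D3(BJ)/def2-SVP raises the barrier, counted from the separated molecules, by 3.9 kcal/mol. In electronic energy in the gas phase, the change from B3LYP-D3(BJ)/def2-SVP to ωB97X-D/def2-TZVP//B3LYP-D3(BJ)/def2-SVP raises the barrier, counted from the separated molecules, by 8.9 kcal/mol.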